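I begin with the bonds that form and break, and I lay out the step: `[Pd:1]([C@@H:2]([CH2:5]c1cc(Cl)c(C)cc1-c1oc(nn1)SCCC(O)=O)C(=O)OC)(<-[P:6](C)(C)C)[Cl:4]>>[PdH:1]<-1([Cl:4])(<-[CH:5](c2c(cc(c(c2)Cl)C)-c2nnc(SCCC(O)=O)o2)=[CH:2]1C(OC)=O)<-[P:6](C)(C)C`. In the drawing Pd1-H5 forms while C5-H5 breaks; C5 joins Pd1 as part of the bound alkene. The change drawn is a beta-hydride elimination at palladium. What sits on the metal? At the start Pd1 holds trimethylphosphine and chloride. The geometries and energies were taken from OrbMol v2, which is a neural network potential. I read the rest of the drawing. C2 carries a methyl ester. C5 carries a benzene ring with a chloro group and a methyl group. That benzene ring also bears a five-membered ring of oxygen, carbon and nitrogen, and a sulfur chain leads from it to a carboxylic acid. How do I read the marks on the product side? Arrows mark ligand atoms that lend electrons to the metal, and arrows from neighbouring carbons stand together for one side-on hold. What does the drawing leave open? Does anything hold the hydrogen before it moves? At the start H5 and C5 are held by Pd1 in an agostic contact, which the drawing omits. What lies opposite what on the metal? On Pd1, C2 lies opposite P6 at the start and the former H5 opposite Cl4 at the end; forms with the ligands rearranged were not examined. How do the alkene groups stand? At the end the two groups on the bound alkene stand on opposite sides of the double bond. Now the shape. How far has the hydrogen travelled? In the reactant form C5-H5 is 1.22 Å, at the saddle point 1.70 Å. Pd1-H5 is 1.56 Å in the transition structure and 1.54 Å in the product form. What do the carbons do? Pd1-C5 runs from 2.26 Å in the reactant form to 2.23 Å at the saddle point. Pd1-C2 is 2.14 Å in the transition structure, against 2.05 Å in the reactant form and 2.22 Å in the product form. C2-C5 stands at 1.41 Å at the transition state, against 1.48 Å in the reactant form and 1.37 Å in the product form. And the ligands? Pd1-P6 goes from 2.33 Å through 2.28 Å at the saddle point to 2.25 Å. At the saddle point Pd1-Cl4 reads 2.36 Å; it is 2.31 Å in the reactant form and 2.39 Å in the product form. Next I turn to the energies. OrbMol v2 imitates ωB97M-V/def2-TZVPD; a small network taught at this level on like steps corrected its electronic energies. I fix my zero before I read them. The measure is gas-phase electronic energy, from the first minimum. Along the path I reach a saddle point 3.0 kcal/mol above the start. The barrier belongs to one starting conformer. The step ends 1.6 kcal/mol above its start. In one direction, forward or back, the barrier lies near the method's error. Zero-point energy is left out of the electronic energies, while a hydrogen moves in this step. The remaining steps of the cycle were not calculated.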